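How high is the barrier of this step, and how much does that number depend on the level of theory?

Let us start with the two molecules as drawn, `Br[c:4]1o[cH:1][cH:6][cH:3]1` and `CO/[CH:5]=[CH:7]/C#N`. In the first, C4 carries the bromine and stands next to the ring oxygen. C1 stands on the other side of that oxygen and carries a hydrogen, and C3 and C6 complete the ring. In the second, the double bond C5-C7 has a methoxy group on C5 and a cyano group on C7. The product is `CO[C@@H:5]1[C@@:4]2(Br)O[C@H:1]([CH:6]=[CH:3]2)[C@H:7]1C#N`. The bromine stays on C4, and the ring oxygen still links C4 and C1.

Two bonds form, C4-C5 and C1-C7. C5-C7 drops to a single bond, C4-C3 drops to a single bond, C6-C1 drops to a single bond, and C3-C6 rises to a double bond. At the saddle point the reacting atoms form a ring of six atoms, and the transition state is exo. The step drawn here, read from left to right, is a Diels-Alder reaction.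

The saddle point and the minima on both sides were optimised at B3LYP-D3(BJ)/def2-SVP. For the energies, the level is B3LYP-D3(BJ)/def2-SVP in the gas phase, the energies are given in electronic energy and a barrier is counted from the separated molecules, unless something else is named. What does the geometry's own level give for this barrier? What do other levels give on those same structures, and how far does each stand from the first value?

The calculation finds a 21.9 kcal/mol barrier at B3LYP-D3(BJ)/def2-SVP in the gas phase, in electronic energy, above the separated molecules. A first single point on those structures yields an 18.6 kcal/mol barrier at PBE0-D3(BJ)/def2-SVP//B3LYP-D3(BJ)/def2-SVP in the gas phase, in electronic energy, above the separated molecules. Changing the basis set brings a 21.8 kcal/mol barrier at PBE0-D3(BJ)/def2-TZVP//B3LYP-D3(BJ)/def2-SVP in the gas phase, in electronic energy, above the separated molecules. Another method, on the same structures, gives a 21.8 kcal/mol barrier at M06-2X/6-31G(d)//B3LYP-D3(BJ)/def2-SVP in the gas phase, in electronic energy, above the separated molecules. Two single points remain. One of them comes to a 24.7 kcal/mol barrier at ωB97M-V/def2-TZVP//B3LYP-D3(BJ)/def2-SVP in the gas phase, in electronic energy, above the separated molecules. The other arrives at a 28.0 kcal/mol barrier at ωB97X-D/def2-TZVP//B3LYP-D3(BJ)/def2-SVP in the gas phase, in electronic energy, above the separated molecules.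

Now the two ends of the path. The geometry's own level yields a -3.7 kcal/mol reaction energy at B3LYP-D3(BJ)/def2-SVP in the gas phase, in electronic energy, between the separate, relaxed molecules of the two sides. Taken in the same order, the single points begin with a -11.5 kcal/mol reaction energy at PBE0-D3(BJ)/def2-SVP//B3LYP-D3(BJ)/def2-SVP in the gas phase, in electronic energy, between the separate, relaxed molecules of the two sides. Then comes a -8.6 kcal/mol reaction energy at PBE0-D3(BJ)/def2-TZVP//B3LYP-D3(BJ)/def2-SVP in the gas phase, in electronic energy, between the separate, relaxed molecules of the two sides. The next entry is a -10.4 kcal/mol reaction energy at M06-2X/6-31G(d)//B3LYP-D3(BJ)/def2-SVP in the gas phase, in electronic energy, between the separate, relaxed molecules of the two sides. After it stands a -9.7 kcal/mol reaction energy at ωB97M-V/def2-TZVP//B3LYP-D3(BJ)/def2-SVP in the gas phase, in electronic energy, between the separate, relaxed molecules of the two sides. The last single point brings a -5.0 kcal/mol reaction energy at ωB97X-D/def2-TZVP//B3LYP-D3(BJ)/def2-SVP in the gas phase, in electronic energy, between the separate, relaxed molecules of the two sides.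

Back to the barrier: how far does each single point stand from the geometry's own level? For the first of them, going from B3LYP-D3(BJ)/def2-SVP to PBE0-D3(BJ)/def2-SVP//B3LYP-D3(BJ)/def2-SVP, in electronic energy in the gas phase, lowers the barrier, counted from the separated molecules, by 3.3 kcal/mol. With the change of basis set, going from B3LYP-D3(BJ)/def2-SVP to PBE0-D3(BJ)/def2-TZVP//B3LYP-D3(BJ)/def2-SVP, in electronic energy in the gas phase, moves the barrier, counted from the separated molecules, by 0.1 kcal/mol: the two values count as about the same. For the third, going from B3LYP-D3(BJ)/def2-SVP to M06-2X/6-31G(d)//B3LYP-D3(BJ)/def2-SVP, in electronic energy in the gas phase, moves the barrier, counted from the separated molecules, by 0.1 kcal/mol: the two values count as about the same. For the fourth, going from B3LYP-D3(BJ)/def2-SVP to ωB97M-V/def2-TZVP//B3LYP-D3(BJ)/def2-SVP, in electronic energy in the gas phase, raises the barrier, counted from the separated molecules, by 2.8 kcal/mol. And for the fifth, going from B3LYP-D3(BJ)/def2-SVP to ωB97X-D/def2-TZVP//B3LYP-D3(BJ)/def2-SVP, in electronic energy in the gas phase, raises the barrier, counted from the separated molecules, by 6.1 kcal/mol.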